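Student: What happens to the atoms in `[CH:3]#[N+:1][O-:4].C[C:5](C(F)(F)F)=[O:9]>>C[C@@:5]1(C(F)(F)F)[O:4][N:1]=[CH:3][O:9]1`?

Tutor: Let's start with what the drawing shows. C3 carries one hydrogen and is triply bonded to N1, and N1, with its formal positive charge, also holds O4, with its formal negative charge. On the other molecule, C5 carries a methyl group and a trifluoromethyl group and is doubly bonded to O9. As drawn, from left to right, this step is a 1,3-dipolar cycloaddition of a nitrile oxide to a carbonyl group. Partner A is `[CH:3]#[N+:1][O-:4]`, which bears N1, C3 and O4, and partner B is `C[C:5](=[O:9])C(F)(F)F`, which bears C5 and O9.

Now compare the two sides. Two bonds form, C3-O9 and O4-C5, and a ring of five atoms, C5, O4, N1, C3 and O9, closes in the product `C[C@:5]1(C(F)(F)F)[O:9][CH:3]=[N:1][O:4]1`. O9-C5 drops to a single bond, and C3-N1 goes from triple to double. So here are the open questions: does the path pass through one stage or several, how far has each new bond come at the transition state, and what does getting there cost?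

The path has a single stage, and its saddle point has a single imaginary frequency of 467i cm-1. There the reacting atoms form a ring of five atoms. How long are the new links? The optimised structure has C3-O9 at 1.97 Å and O4-C5 at 2.11 Å at the transition state. The bond orders are of Wiberg's kind, in the IAO basis and the charges are IAO charges, at B3LYP-D3(BJ)/def2-SVP. In those terms, the calculation finds a C3-O9 bond order of 0.32 at the transition state and an O4-C5 bond order of 0.30. The bonds already present stand at a C3-N1 bond order of 2.21, an O9-C5 bond order of 1.56 and an N1-O4 bond order of 1.34. Which of the two new bonds has come further? O4-C5 and C3-O9 are about equally far along at the transition state. The two forming bonds have made 30% of their change in bond order on average at the transition state, and the saddle point is early.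

How high is the climb to that point? Energies are given in free energy (low modes after Grimme, 1 atm) at ωB97M-V/def2-TZVP//B3LYP-D3(BJ)/def2-SVP in the gas phase, unless something else is named, and a barrier is counted from the complex of the two partners. For this step the calculation gives a barrier in free energy (low modes after Grimme, 1 atm) above the complex of the two partners at ωB97M-V/def2-TZVP//B3LYP-D3(BJ)/def2-SVP in the gas phase that comes to 20.7 kcal/mol.

Which pair of frontier orbitals lies closer in energy? The gap from the HOMO of partner A to the LUMO of partner B at B3LYP-D3(BJ)/def2-SVP, 5.8 eV, is smaller than the gap from the HOMO of partner B to the LUMO of partner A at B3LYP-D3(BJ)/def2-SVP, 8.2 eV. And what does it cost to bend each partner into shape? The electronic distortion energy of partner B at B3LYP-D3(BJ)/def2-SVP in the gas phase, 6.5 kcal/mol, is smaller than that of partner A, 24.7 kcal/mol. Set against the attraction between the bent partners, the 24.7 kcal/mol of electronic energy to distort partner A, the 6.5 kcal/mol of electronic energy to distort partner B and the electronic interaction energy of -20.9 kcal/mol between them add up to the barrier of 10.3 kcal/mol in electronic energy above the separated molecules at B3LYP-D3(BJ)/def2-SVP in the gas phase.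

Where does the step end? The path closes with a reaction energy in free energy (low modes after Grimme, 1 atm) between the minima at the two ends of the path at ωB97M-V/def2-TZVP//B3LYP-D3(BJ)/def2-SVP in the gas phase that comes to -29.2 kcal/mol.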